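The forecaster could see the two drawn structures, the atom labels and the list of bonds that change; it could see neither a geometry nor an energy. The reactant is `[H]/[O+:7]=[C-:6]/[CH:4]1C(=O)O[C:9]1(C)C`. In it C4 is a member of a four-membered lactone ring, as is C9, which carries two methyl groups and the ring oxygen. Outside the ring, C4 bears C6, drawn with a formal negative charge next to a positively charged, protonated O7. The product is `C[C:9]1(C)OC(=O)[CH:4]=[C:6]1[OH:7]`, a five-membered lactone in which C6 has become a ring atom. To get there, C9-C6 forms and C9-C4 breaks, so C9 passes from one carbon to its neighbour across a ring of three reacting atoms.

The forecaster pictured C6 as a carbene centre bearing a hydroxyl group, and it reasoned that a carbon migrating to such a centre should only have to slide across a bridging position. It thought that donation from the oxygen lone pair would make C6 a somewhat weaker taker of the migrating group. It argued that opening the small ring to a conjugated five-membered one would release a great deal of energy, and that this release should begin as soon as C9 leans toward C6. The forecaster judged the doubly methylated C9 to be a good migrating group. A low climb was therefore expected. The transition state was expected to be early, with C9-C4 stretched only moderately and C9-C6 still long.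

The geometry comes before the energies. On the reactant side the calculation gives a C9-C4 distance of 1.55 Å at the reactant end of the path, and for the new ring bond it gives a C9-C6 distance of 1.52 Å at the product end of the path. At the saddle point it places C9-C6 at 2.14 Å and C9-C4 at 1.97 Å at the transition state. The stationary point carries a single imaginary frequency of 584i cm-1, and the path has a single stage. Within that mode, C9-C4 makes up 76% of the stretching of the two forming and breaking bonds in the imaginary mode.

How far the bonds have changed needs a definition: bond orders are Wiberg bond orders in the IAO basis and charges are IAO charges, at B3LYP-D3(BJ)/def2-SVP. By that count the calculation gives a bond order of 0.29 for C9-C6 at the transition state and a bond order of 0.51 for C9-C4. The bond between the two carbons that C9 bridges can be asked about as well, and here the calculation gives a bond order of 1.34 for C6-C4, beside a bond order of 1.22 for C6-O7. For the pair as a whole, the two forming and breaking bonds have made 38% of their change in bond order on average. The charge on the migrating carbon is also available: the calculation gives C9 with a charge of 0.25 e at the reactant end of the path and then C9 with a charge of 0.30 e at the transition state.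

The energies need their convention: the level is ωB97M-V/def2-TZVP//B3LYP-D3(BJ)/def2-SVP in the gas phase and the energies are given in electronic energy, unless something else is named; a barrier is counted from the minimum at the reactant end of the path. For the whole step the calculation gives a reaction energy of -61.3 kcal/mol in electronic energy between the minima at the two ends of the path at ωB97M-V/def2-TZVP//B3LYP-D3(BJ)/def2-SVP in the gas phase. For the climb to the saddle point it gives a 27.6 kcal/mol barrier in electronic energy above the minimum at the reactant end of the path at ωB97M-V/def2-TZVP//B3LYP-D3(BJ)/def2-SVP in the gas phase.

The verdicts can now be taken item by item. On the position of the saddle point along the path: the blind forecast that the transition state would be early holds: this is an early transition state. On the forming bond: the blind forecast of 2.05 Å for C9-C6 at the transition state came out 0.09 Å too short, which counts as a hit. On the breaking bond: the forecast of 1.80 Å for C9-C4 came out 0.17 Å too short. On the height of the climb: the blind forecast of 10.0 kcal/mol for the barrier in electronic energy above the minimum at the reactant end of the path at ωB97M-V/def2-TZVP//B3LYP-D3(BJ)/def2-SVP in the gas phase came out 17.6 kcal/mol too low.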